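How high is the barrier of this step? Turn to the drawing: `[CoH:6]<-1(<-[C-:1]#[O+])(<-[P:4](c2ccccc2)(c2ccccc2)c2ccccc2)(<-[C-]#[O+])<-[CH:5](=[CH2:2]1)CN1C(S/C(C1=O)=C\c1ccc(o1)C)=S>>[Co:6]([CH2:2][CH2:5]CN1C(=O)/C(SC1=S)=C/c1oc(cc1)C)(<-[C-:1]#[O+])(<-[P:4](c1ccccc1)(c1ccccc1)c1ccccc1)<-[C-]#[O+]`. What kind of step is it? As drawn, the step is an insertion of an alkene into a cobalt-hydrogen bond that gives the linear alkyl. The ligands of Co6 at the start include triphenylphosphine and two carbon monoxide ligands. Co6 also carries the hydrogen H6 and the alkene C5-C2, and the methylene on C5 leads to a rhodanine ring that carries a methylfuran. OrbMol v2 (a neural network potential) provided coordinates and energies; OrbMol v2 approximates ωB97M-V/def2-TZVPD, and a small network taught at that level on similar steps corrected both geometries and energies. What changes along the way? C5-H6 forms, and Co6-H6 and Co6-C5 pass into an agostic contact.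

The forecaster had the drawing, the kind of step, the method and a note on the starting form, and no number. The forecaster placed H6 and P4 on the axis of the metal, with the alkene and the carbonyls around the waist, where it judged back-donation to be best. It reasoned that the alkene had to turn before C5 could reach H6, that this turn gave up some back-donation, and that the saddle point would combine late rotation with hydrogen transfer. It judged that the phosphine enriched the metal and held the alkene firmly yet loosened H6, while the carbonyls withdrew charge and favoured migration towards the alkene. It also reasoned that hydrogen, with its spherical orbital, bonds in many directions, which kept the intrinsic barrier small. The forecaster expected the methylene and the remote ring to add some crowding near the phosphine and to matter little electronically, and it judged the metal comfortable on the terminal C2. It expected a fairly early to central saddle point, tightly shared by Co6, H6 and C5, with Co6-H6 stretched only slightly, C5-H6 still long, and an agostic contact following.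

How high did the barrier come out? The zero is the first minimum, with gas-phase electronic energy. You read a 4.5 kcal/mol barrier for this step. One initial conformer underlies the barrier. On the barrier the forecaster named 11.0 kcal/mol, which is 6.5 kcal/mol too high. The step ends 1.0 kcal/mol above its start, and you are left with a return barrier of 3.5 kcal/mol.

Where does H6 travel? C5-H6 is 1.62 Å in the transition structure and 1.23 Å at the end. The guess for C5-H6 in the transition structure, 1.65 Å, proved 0.03 Å too long. Co6-H6 moves from 1.46 Å through 1.49 Å at the transition state to 1.62 Å. For Co6-H6 at the transition state the guess stood at 1.52 Å, 0.03 Å too long. Co6-C5 is 2.09 Å at the start, 2.11 Å at the transition state and 2.14 Å at the end. At the transition state the angle Co6-H6-C5 comes to 85°.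

What does the alkene do meanwhile? The alkene starts turned across the bond from Co6 to H6 and must line up on the way. C5-C2 is 1.39 Å at the start, 1.41 Å in the transition state and 1.47 Å at the end. Co6-C2 moves from 2.06 Å in the transition state to 1.98 Å at the end.

And the ligands? At the start P4 stands opposite H6 on Co6, and at the end it still stands opposite H6. At the start Co6-P4 is 2.23 Å, at the transition state 2.18 Å, at the end 2.14 Å. At the start Co6-C1 is 1.77 Å, at the transition state 1.80 Å, at the end 1.82 Å.

Before you leave the step, take these last points along. At the end H6 and C5 are held by Co6 in an agostic contact, which the drawing omits. The complex was computed as a singlet at all three points. One arrangement of the ligands was computed. No other reactive group of the molecule was examined. Electronic energies hold no zero-point energy, while a hydrogen moves in this step.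

The calculation did not choose which carbon ends on cobalt; the drawing set it.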